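I start with the drawing and nothing else. Here is the 2-thienyl case: `O=[C:9]=[CH2:4].c1csc([C:5]#[CH:7])c1>>O=[C:9]1[CH2:4][CH:7]=[C:5]1c1cccs1`. On the left stands `[CH2:4]=[C:9]=O`. C9 is its carbon that bears the oxygen, and C4 is its methylene end. Beside it stands the alkyne `[CH:7]#[C:5]c1cccs1`. C5 and C7 are the two carbons of the triple bond. C7 carries a hydrogen. C5 carries the group. So the group sits directly on a reacting atom, and that atom is the only place where the members differ.

What do all five share? Two bonds form in every member: C4-C7 and C9-C5. C4-C9 drops to a single bond. C5-C7 is drawn triple on the left and double on the right. The product `O=[C:9]1[CH2:4][CH:7]=[C:5]1c1cccs1` has a four-membered ring with a ketone in it. Inside that ring, C4 stands between C9 and C7, and the group stays on C5, next to C9. I commit to that map before any number.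

Now the groups, read off the drawn alkynes. I see three kinds. Two are five-membered rings joined through the carbon next to the ring heteroatom: the 2-thienyl ring with sulfur, and the 2-furyl ring with oxygen, as in `[CH:7]#[C:5]c1ccco1`. Two are joined through a carbon or silicon atom that has no ring: the cyano group in `[CH:7]#[C:5]C#N`, with its carbon triple-bonded to nitrogen, and the trimethylsilyl group in `[CH:7]#[C:5][Si](C)(C)C`, with silicon on C5. The third kind is the methoxymethyl group in `[CH:7]#[C:5]COC`, where a saturated methylene stands between C5 and the oxygen.

Next, what the structures alone suggested to a forecaster. The forecaster reasoned that the barrier should go with how well the group on C5 stabilises the character developing there. It also reasoned that the barrier should go with how well the group polarises the triple bond toward C7. The forecaster expected that the cyano group would do both best and would give the lowest barrier, though it mistook the direction of the polarisation: cyano is a π acceptor and draws the triple bond's electrons away from C7. The two rings should come next, since both should conjugate with the developing system. The forecaster judged that 2-thienyl would sit slightly below 2-furyl, since the sulfur ring should be the better stabiliser. Trimethylsilyl would come after them, since it should offer no conjugation. The methoxymethyl group should have the highest barrier, since its saturated spacer should conjugate with nothing.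

I need a convention before any energy: energies are given in electronic energy at ωB97M-V/def2-TZVP//B3LYP-D3(BJ)/def2-SVP in the gas phase, unless something else is named, and a barrier is counted from the separated molecules.

Now the barriers themselves.

The blind forecast that the barriers would rise in the order the cyano member, the 2-thienyl member, the 2-furyl member, the trimethylsilyl member and the methoxymethyl member does not hold: in rising order of the barrier in electronic energy above the separated molecules at ωB97M-V/def2-TZVP//B3LYP-D3(BJ)/def2-SVP in the gas phase: the trimethylsilyl member, 29.9 kcal/mol, and the methoxymethyl member, 30.1 kcal/mol, about the same; the 2-furyl member, 31.2 kcal/mol, and the 2-thienyl member, 31.6 kcal/mol, about the same; the cyano member, 34.8 kcal/mol.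

The calculation spreads the five members over a range of 4.9 kcal/mol between the lowest and the highest value of the barrier in electronic energy above the separated molecules at ωB97M-V/def2-TZVP//B3LYP-D3(BJ)/def2-SVP in the gas phase in the series.

I want to see how far each new bond has come, and for that I fix one definition: by bond order is meant the Wiberg bond order in the IAO basis, by charge the IAO charge, at B3LYP-D3(BJ)/def2-SVP.

What does C9-C5 look like at the saddle point? In rising order of the length of C9-C5 at the transition state: the methoxymethyl member, 1.70 Å, and the trimethylsilyl member, 1.70 Å, about the same; the 2-furyl member, 1.74 Å, and the 2-thienyl member, 1.74 Å, about the same; the cyano member, 2.10 Å.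

Does the C9-C5 distance go along with the barrier here?

Among the five members, in every pair that differs in both, the lower barrier in electronic energy above the separated molecules at ωB97M-V/def2-TZVP//B3LYP-D3(BJ)/def2-SVP in the gas phase goes with the shorter C9-C5 distance at the transition state.

Now the other new bond, one member at a time.

I take the cyano member on its own. C4-C7 at the transition state of the cyano member, 2.15 Å, is longer than C9-C5, 2.10 Å, and the transition state of the cyano member is early.

Then the rest. The methoxymethyl member shows a C4-C7 distance of 2.50 Å at the transition state of the methoxymethyl member, and at the transition state of the methoxymethyl member, C9-C5 is further along than C4-C7. Turning to silicon, I read a C4-C7 distance of 2.41 Å at the transition state of the trimethylsilyl member, and the transition state of the trimethylsilyl member is central. The sulfur ring gives a C4-C7 distance of 2.47 Å at the transition state of the 2-thienyl member. The oxygen ring gives a C4-C7 distance of 2.51 Å at the transition state of the 2-furyl member, and at the transition state of the 2-furyl member, C4-C7 is less advanced than C9-C5.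

I turn to the atom that takes the oxygen's pull in all five, the carbonyl carbon. In rising order of the charge on C9 at the transition state: the methoxymethyl member, 0.34 e, and the 2-furyl member, 0.35 e, and the 2-thienyl member, 0.35 e, and the trimethylsilyl member, 0.36 e, about the same; the cyano member, 0.43 e.

Now the reaction energies. In rising order of the reaction energy in electronic energy between the separate, relaxed molecules of the two sides at ωB97M-V/def2-TZVP//B3LYP-D3(BJ)/def2-SVP in the gas phase: the 2-furyl member, -41.1 kcal/mol; the 2-thienyl member, -39.8 kcal/mol, and the methoxymethyl member, -39.3 kcal/mol, and the cyano member, -38.9 kcal/mol, about the same; the trimethylsilyl member, -31.4 kcal/mol.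

Does the reaction energy go along with the barrier here?

Among the five members, in four of the five pairs that differ in both, the lower barrier in electronic energy above the separated molecules at ωB97M-V/def2-TZVP//B3LYP-D3(BJ)/def2-SVP in the gas phase goes with the higher reaction energy between the separate, relaxed molecules of the two sides, in the other one with the lower; in three further pairs the barrier differs though the reaction energy does not.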